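What is the first thought on seeing `c1cc(C(=O)c2[nH]c(=O)c3ccccc3[c:3]2[O-:8])ccc1.[CH3:4][Cl:7]>>c1c(C(=O)c2[c:3](c3c(cccc3)c(=O)[nH]2)[O:8][CH3:4])cccc1.[Cl-:7]`? The forecaster pictured O8 attacking C4 with chloride leaving from the opposite side. It reasoned that the methyl carbon would offer a clean, tight substitution.

How good a nucleophile should O8 be? The forecaster judged that the charge on O8 would spread through C3 into the ring. It thought that the neighbouring benzoyl carbonyl group would take up the charge above all. The forecaster assumed further help from the lactam carbonyl. It concluded that the oxygen would be a weak, soft nucleophile.

How high should the barrier be? The forecaster reasoned that this delocalized anion would have to pull charge back onto O8 to begin bonding. It expected the step to gain little energy, since a stabilized anion would give way to a chloride ion. Some soft motions should be lost at the tighter transition state, and the forecaster thought that this would add to the barrier.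

Where should the transition state lie? The forecaster concluded that a weak nucleophile and a small gain in energy would make it lie somewhat late. C4-Cl7 should be well stretched from its normal length. O8-C4 should be long compared with the same bond in the product.

What is the step as drawn?

The drawing shows a halide displacement at carbon by an aryloxide.

In the reactants O8 carries the formal negative charge and is bonded to the ring carbon C3, while C4 is the methyl carbon of the chloromethane, bonded to Cl7. Of the drawn bonds, O8-C4 forms and C4-Cl7 breaks. In the products C3 bears a methoxy group and chloride stands as an ion.

Now the calculation. A neural network potential named OrbMol v2 yielded both geometries and energies. Throughout, values are gas-phase free energy (Grimme's treatment of low modes, at 298 K and 1 atm), measured from the two partners' complex, unless noted.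

How large is the barrier? For this step the calculation arrives at a 24.8 kcal/mol barrier. The blind guess of 25.0 kcal/mol for the barrier ended up 0.2 kcal/mol too high. The barrier rests on one starting conformer.

How far have the bonds changed at the transition state? Charges and Wiberg bond orders are those of GFN2-xTB. The saddle point carries O8-C4 with a bond order of 0.48 in the transition state, C4-Cl7 with a bond order of 0.38 and C3-O8 with a bond order of 1.29.

What are the lengths of the new bond? The optimised product has O8-C4 of length 1.45 Å in the path's last minimum. The saddle point shows an O8-C4 separation of 1.87 Å at the transition state. The forecast of 1.93 Å for O8-C4 lay 0.06 Å too long.

And the breaking bond? The reactant side has C4-Cl7 at 1.80 Å at the path's start. The saddle point shows C4-Cl7 measuring 2.38 Å at the transition state. The guess of 2.22 Å for C4-Cl7 turned out 0.16 Å too short. The potential imitates ωB97M-V with def2-TZVPD.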